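`C/[N:2]=[C:8](C(F)(F)F)/[CH:3]=[CH:9]\[O:6][SiH:5](C)C`

As drawn, with a methyl group on N2 and a trifluoromethyl group on C8, the reaction is `C/[N:2]=[C:8](C(F)(F)F)/[CH:3]=[CH:9]\[O:6][SiH:5](C)C>>C[N:2](/[C:8](C(F)(F)F)=[CH:3]\[CH:9]=[O:6])[SiH:5](C)C`.

The step drawn here, read from left to right, is a 1,5-shift of a silyl group from oxygen to nitrogen.

The reactant is an open chain of five atoms in a row, N2, C8, C3, C9 and O6, with Si5 bonded to the oxygen end. N2 is the nitrogen of an imine: it bears the methyl group and is double-bonded to C8. C8 also carries the trifluoromethyl group and is joined by a single bond to C3. C3 and C9 each bear one hydrogen and are double-bonded to each other. C9 is singly bonded to O6, the oxygen of a silyl enol ether. Si5 bears two methyl groups and one hydrogen, and O6 is its fourth neighbour. No atom carries a formal charge, and no ring is drawn on either side.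

In the step, the N2-Si5 bond forms and the O6-Si5 bond breaks. Along the chain, C8-C3 rises to a double bond, C3-C9 drops to a single bond, C9-O6 rises to a double bond and N2-C8 drops to a single bond. No bond to a methyl group, to a hydrogen or to the trifluoromethyl group changes.

What is new in the product `C[N:2](/[C:8](=[CH:3]\[CH:9]=[O:6])C(F)(F)F)[SiH:5](C)C` is an aldehyde at C9, with its double bond to O6, and a double bond between C8 and C3. N2 now has three single bonds, to its methyl group, to C8 and to Si5, and O6 bears no silicon.

Counted from the reactant at its lowest located minimum; in this class one molecule passes through the saddle point; all at B3LYP-D3(BJ)/def2-SVP in the gas phase, the geometries and harmonic frequencies too.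

Added here is the change in zero-point energy, the energy that a molecule's vibrations keep even at absolute zero.

4.9 kcal/mol in electronic energy, 5.6 kcal/mol with zero-point energy: a correction of +0.7 kcal/mol.

46 reactions of the class are counted: their median correction is +0.5 kcal/mol, and four of five run from +0.3 kcal/mol to +0.9 kcal/mol.

For a further reaction of the class: its electronic barrier plus 0.5 kcal/mol, margin 0.4 kcal/mol: enough in at least four of five counted reactions.

Here: 5.4 kcal/mol by the sum, 5.6 kcal/mol by the calculation: 0.2 kcal/mol apart, inside the margin.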